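A: Start with the ring as drawn, `C[c:3]1[n:1][n:7](-c2ccccc2Cl)[c:5](=O)[o:6]1`. It has five ring atoms: C3 carries a methyl group, N7 carries the aryl group, and C5 is the carbonyl carbon between N7 and O6.

B: And the one change?

A: The chlorine on that aryl group. In the 2-chlorophenyl member it stands on the ring carbon next to the one bonded to N7. In the 4-chlorophenyl member, `Cc1nn(-c2ccc(Cl)cc2)c(=O)o1`, it stands on the ring carbon opposite that one. It sits on no reacting atom in either member.

B: Which bonds go?

A: The step is `C[c:3]1[n:1][n:7](-c2ccccc2Cl)[c:5](=O)[o:6]1>>C[C:3]#[N+:1][N-:7]c1ccccc1Cl.O=[C:5]=[O:6]`. Two bonds break, C3-O6 and N7-C5, and carbon dioxide leaves. The aryl group therefore sits on an atom that loses a bond.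

B: What would one expect from the structures alone?

A: The forecaster pictured negative charge growing on N7. It reasoned, mistakenly, that a para chlorine would reach N7 only through the pi system, when in fact a chlorine also pulls inductively from the para position. It argued that an ortho chlorine would pull more directly through the sigma framework. It also thought that the ortho chlorine would sit close to the carbonyl oxygen, and that this contact would ease as N7-C5 lengthens. The forecaster concluded that the 2-chlorophenyl member would have the lower barrier, and it guessed a gap between the two barriers.

B: How high are they?

A: Energies are given in electronic energy at ωB97M-V/def2-TZVP//B3LYP-D3(BJ)/def2-SVP in the gas phase, unless something else is named, and a barrier is counted from the reactant at its lowest located minimum. The blind forecast that the 2-chlorophenyl member would have the lower barrier holds: the barrier in electronic energy above the reactant at its lowest located minimum at ωB97M-V/def2-TZVP//B3LYP-D3(BJ)/def2-SVP in the gas phase for the 4-chlorophenyl member, 59.8 kcal/mol, is higher than that for the 2-chlorophenyl member, 57.0 kcal/mol.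

B: And the distance between them?

A: The barrier in electronic energy above the reactant at its lowest located minimum at ωB97M-V/def2-TZVP//B3LYP-D3(BJ)/def2-SVP in the gas phase of the 2-chlorophenyl member lies 2.8 kcal/mol below that of the 4-chlorophenyl member. The blind forecast of 1.2 kcal/mol for the gap by which the 2-chlorophenyl member would lie below the other, both barriers taken in electronic energy above the reactant at its lowest located minimum at ωB97M-V/def2-TZVP//B3LYP-D3(BJ)/def2-SVP in the gas phase, came out 1.6 kcal/mol too small, which counts as a hit.

B: The chlorine stands on the group at N7. What about N7-C5 and its partner C3-O6 at each transition state?

A: By bond order is meant the Wiberg bond order in the IAO basis, by charge the IAO charge, at B3LYP-D3(BJ)/def2-SVP. At the transition state of the 2-chlorophenyl member, N7-C5 is less advanced than C3-O6, and C3-O6 is further along than N7-C5 at the transition state of the 4-chlorophenyl member. The transition state is late in both members.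

B: How do the two members compare on those bonds and on the charges?

A: The two members are about the same in the share of its change in bond order that C3-O6 has made, the share of its change in bond order that N7-C5 has made, the charge on C3, the charge on N7, the charge on C5 and the charge on O6, all at the transition state.

B: Where does the step end?

A: The reaction energy in electronic energy between the separate, relaxed molecules of the two sides at ωB97M-V/def2-TZVP//B3LYP-D3(BJ)/def2-SVP in the gas phase for the 4-chlorophenyl member, 48.9 kcal/mol, is higher than that for the 2-chlorophenyl member, 46.0 kcal/mol.

B: And at the level of the geometries?

A: The barrier in electronic energy above the reactant at its lowest located minimum at B3LYP-D3(BJ)/def2-SVP in the gas phase for the 4-chlorophenyl member, 54.1 kcal/mol, is higher than that for the 2-chlorophenyl member, 50.8 kcal/mol.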